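The step as drawn is `Fc1cccc([N:1]=[N+:6]=[N-:2])c1.C[C:5](C)=[CH:9]OC(F)(F)F>>C[C:5]1(C)[N:1](c2cccc(F)c2)[N:6]=[N:2][C@@H:9]1OC(F)(F)F`. N1 carries a phenyl ring with a fluorine atom on it and is bonded to N6, which is bonded to N2, the end of the azide chain. On the alkene, C5 carries two methyl groups, and C9 carries one hydrogen and an oxygen that bears a trifluoromethyl group.

What changes between the two sides? N1-C5 and N2-C9 are new bonds, so C5, N1, N6, N2 and C9 close a ring of five atoms in the product. C5-C9 drops to a single bond, and N1-N6 drops to a single bond.

The step drawn here, read from left to right, is a 1,3-dipolar cycloaddition of an azide to an alkene.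

Where do the energies of this step come from? The saddle point and the minima on both sides were optimised at B3LYP-D3(BJ)/def2-SVP, in gas phase. At the saddle point the reacting atoms form a ring of five atoms. Every other level in this text is a single point on those geometries. As the convention for all that comes, unless something else is named, an energy here is an electronic energy at B3LYP-D3(BJ)/def2-SVP in the gas phase and a barrier is counted from the separated molecules.

What does each other level do to the barrier? Two of the single points carry the functional name of the geometry's own level. For the first of them, set against B3LYP-D3(BJ)/def2-SVP, B3LYP/def2-SVP//B3LYP-D3(BJ)/def2-SVP raises the barrier, counted from the separated molecules, by 9.1 kcal/mol; both barriers are in electronic energy in the gas phase. For the second, set against B3LYP-D3(BJ)/def2-SVP, B3LYP-D3(BJ)/6-31G(d)//B3LYP-D3(BJ)/def2-SVP lowers the barrier, counted from the separated molecules, by 1.7 kcal/mol; both barriers are in electronic energy in the gas phase.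

The next two levels share a functional and differ in basis set. In the first of this pair, set against B3LYP-D3(BJ)/def2-SVP, M06-2X/6-311+G(d,p)//B3LYP-D3(BJ)/def2-SVP raises the barrier, counted from the separated molecules, by 5.3 kcal/mol; both barriers are in electronic energy in the gas phase. In the second, set against B3LYP-D3(BJ)/def2-SVP, M06-2X/6-31G(d)//B3LYP-D3(BJ)/def2-SVP raises the barrier, counted from the separated molecules, by 3.8 kcal/mol; both barriers are in electronic energy in the gas phase.

The last level has a functional and a basis set of its own, and here set against B3LYP-D3(BJ)/def2-SVP, ωB97X-D/def2-TZVP//B3LYP-D3(BJ)/def2-SVP raises the barrier, counted from the separated molecules, by 8.6 kcal/mol; both barriers are in electronic energy in the gas phase.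

How high, then, is the barrier at each level? In the calculation, the barrier in electronic energy above the separated molecules in the gas phase, always with the saddle point and the minima on both sides as optimised at B3LYP-D3(BJ)/def2-SVP, comes to 16.0 kcal/mol at B3LYP-D3(BJ)/def2-SVP, 25.1 kcal/mol at B3LYP/def2-SVP, 14.3 kcal/mol at B3LYP-D3(BJ)/6-31G(d), 21.3 kcal/mol at M06-2X/6-311+G(d,p), 19.8 kcal/mol at M06-2X/6-31G(d) and 24.6 kcal/mol at ωB97X-D/def2-TZVP.

How far apart do the two sides of the step lie? The geometry's own level gives a reaction energy that comes to -25.1 kcal/mol between the separate, relaxed molecules of the two sides, in electronic energy at B3LYP-D3(BJ)/def2-SVP in the gas phase. Beside it stands a reaction energy that comes to -15.3 kcal/mol between the separate, relaxed molecules of the two sides, in electronic energy at B3LYP/def2-SVP//B3LYP-D3(BJ)/def2-SVP in the gas phase. The second basis set brings a reaction energy that comes to -26.9 kcal/mol between the separate, relaxed molecules of the two sides, in electronic energy at B3LYP-D3(BJ)/6-31G(d)//B3LYP-D3(BJ)/def2-SVP in the gas phase. The pair that shares a functional shows a reaction energy that comes to -28.6 kcal/mol between the separate, relaxed molecules of the two sides, in electronic energy at M06-2X/6-311+G(d,p)//B3LYP-D3(BJ)/def2-SVP in the gas phase, and then a reaction energy that comes to -31.9 kcal/mol between the separate, relaxed molecules of the two sides, in electronic energy at M06-2X/6-31G(d)//B3LYP-D3(BJ)/def2-SVP in the gas phase. The last level has a reaction energy that comes to -25.1 kcal/mol between the separate, relaxed molecules of the two sides, in electronic energy at ωB97X-D/def2-TZVP//B3LYP-D3(BJ)/def2-SVP in the gas phase.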